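Bonds to make and break, read off `CC(=O)[CH:4]=[N+:2]=[N-:6].N#C[C:8]#[C:5]C#N>>CC(=O)[C@H:4]1[N:2]=[N:6][C:5](C#N)=[C:8]1C#N`: C4-C8 and N6-C5 are the two new ones, C4-N2 is double on the left and single on the right, and C8-C5 is triple on the left and double on the right.

The step drawn here, read from left to right, is a 1,3-dipolar cycloaddition of a diazo compound to an alkyne.

The diazo partner is a chain of three atoms, C4, N2 and N6, with the formal plus charge on N2 and the formal minus charge on N6, the end nitrogen. C4 carries one hydrogen and an acetyl group, whose carbonyl carbon is bonded straight to C4. The alkyne partner has C8 and C5 as its two triply bonded carbons, and each of them bears a cyano group. The product is one neutral molecule with a five-membered ring that runs C4, N2, N6, C5, C8 and back to C4, and it has no formal charges. C4 is a ring carbon here with four different neighbours: hydrogen, the acetyl carbon, N2 and C8. The drawing gives that centre one defined configuration.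

Reaction energies are differences between the separate, relaxed molecules of the two sides; the geometries come from B3LYP-D3(BJ)/def2-SVP and stay the same at both levels; the energies are electronic, in the gas phase.

For this step the calculation gives a reaction energy of -33.4 kcal/mol at B3LYP/def2-SVP and of -40.4 kcal/mol at B3LYP-D3(BJ)/def2-SVP; that is a shift of -7.0 kcal/mol.

Within the class, over 479 counted steps, the median shift is -7.3 kcal/mol and eight of ten fall between -9.5 kcal/mol and -5.5 kcal/mol; among those counted, this step lies inside that span.

On a further step of the class, take 7.3 kcal/mol off its reaction energy at B3LYP/def2-SVP to estimate the one at B3LYP-D3(BJ)/def2-SVP; the margin is 2.2 kcal/mol (how far the span above reaches from its median); the margin tells how well the one level can stand in for the other in this class, not how accurate either is.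

Worked on this step, -33.4 kcal/mol less 7.3 kcal/mol makes -40.7 kcal/mol; the value computed at B3LYP-D3(BJ)/def2-SVP is -40.4 kcal/mol, a gap of 0.3 kcal/mol, inside the margin.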